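`[BH3-:6][NH3+:9].C[C@H](c1cc(F)cc(F)c1)[CH:5]=[O:4]`

Next to the aldehyde carbon C5 stands a stereocentre that bears a methyl group, a hydrogen and a phenyl ring with two fluorine atoms, as the reaction shows: `[BH3-:6][NH3+:9].C[C@H](c1cc(F)cc(F)c1)[CH:5]=[O:4]>>[BH2:6][NH2:9].C[C@H](c1cc(F)cc(F)c1)[CH2:5][OH:4]`. C5 itself carries one hydrogen and is double-bonded to O4. In the other reactant, B6 carries three hydrogens, H6 among them, and a negative formal charge; it is joined to N9, which carries three hydrogens, H9 among them, and a positive formal charge.

The step drawn here, read from left to right, is a transfer of two hydrogens from an amine borane to a carbonyl group.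

Which bonds change? H9 passes from N9 to O4, and H6 passes from B6 to C5. H9-N9 breaks and B6-H6 breaks; H9-O4 forms and H6-C5 forms. C5-O4 drops to a single bond.

What stands at the reacting atoms in the products? In `C[C@@H]([CH2:5][OH:4])c1cc(F)cc(F)c1`, an alcohol, C5 carries two hydrogens, the former H6 one of them, and O4 carries the former H9. In `[BH2:6][NH2:9]`, B6 and N9 each carry two hydrogens, and neither bears a formal charge.

The structures are the gas-phase ones throughout, and a solvent model is laid on them in single-point calculations; barriers are told in electronic energy, at B3LYP-D3(BJ)/def2-SVP; the zero of every barrier is the separated molecules. This step's barrier stands at 5.8 kcal/mol in a conductor-like polarizable continuum model of acetonitrile and at 7.2 kcal/mol in the SMD (solvation model based on density) continuum model of acetonitrile, a shift of +1.4 kcal/mol with the change of model. Among the steps counted for the class, 292 in all, the barrier shifts by a median of +1.4 kcal/mol, in eight of ten steps by +1.1 kcal/mol to +1.6 kcal/mol; this step is one of the counted; it lies within that span. When a further step of the class is taken up, the barrier in the conductor-like model of acetonitrile plus 1.4 kcal/mol serves as the estimate of the one in the SMD model of acetonitrile; the margin that goes with the estimate is 0.3 kcal/mol (so far does the span reach from its median); that margin is on the change of model alone. Put to this step, the rule gives 5.8 kcal/mol plus 1.4 kcal/mol, or 7.2 kcal/mol: to the tenth the barrier computed in the SMD model of acetonitrile; had nothing been added, 1.4 kcal/mol would lie between the two.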